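Notes to self, hetero Diels-Alder case. Start at the reactant end, where nothing has changed yet and there are simply two separate molecules. One is `C[C:9](=[CH2:7])[CH:8]=[O:6]`: a chain O6, C8, C9, C7 with a double bond between O6 and C8, a double bond between C9 and C7, and a methyl group on C9. The other is `C1C[CH:2]=[CH:1]O1`, a five-membered ring holding one oxygen and one double bond, C1-C2, with C1 being the carbon attached to the ring oxygen. The product is `C[C:9]1=[CH:8][O:6][C@@H:2]2CCO[C@@H:1]2[CH2:7]1`, where a new six-membered ring is fused onto the old five-membered one.

Bookkeeping from the drawings. C7-C1 forms. O6-C2 forms. C7-C9 drops to a single bond, C8-O6 drops to a single bond, and C1-C2 drops to a single bond. C9-C8 rises to a double bond. At the transition state the reacting atoms form a ring of six atoms, and the arrangement treated is the exo one.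

Questions I want answered while walking the path. Where do C7 and C1, and O6 and C2, stand at the start of the stretch, and what is the energy there? Where on the path does the transition state lie? How high is the barrier? Is there one stage of bond change or several?

Conventions, so that I do not mix things up when I come back to this: unless something else is named, an energy here is an electronic energy at B3LYP-D3(BJ)/def2-SVP in the gas phase, and a barrier is counted from the complex of the two partners. Also, bond orders are Wiberg bond orders in the IAO basis.

Now the start of the stretch. The things to look at are the two gaps that must close, carbon to carbon and oxygen to carbon. In the calculation, at 2% of the stretch of the path in which the bonds change the electronic energy at B3LYP-D3(BJ)/def2-SVP in the gas phase is 12.8 kcal/mol above the complex of the two partners, with C7-C1 at 2.55 Å (bond order 0.07), O6-C2 at 2.50 Å (0.05).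

Next thing to locate is the top of the profile. Here the transition state lies at 46% of the stretch of the path in which the bonds change. As a verdict on its position, judged by how far the bond changes have come, the transition state is early.

Right past the top is a good place to look at the two gaps again, with their lengths and bond orders side by side. The computed path shows that at 50% of the stretch of the path in which the bonds change the electronic energy at B3LYP-D3(BJ)/def2-SVP in the gas phase is 25.4 kcal/mol above the complex of the two partners, with C7-C1 at 2.01 Å (bond order 0.52), O6-C2 at 2.10 Å (0.36).

For each new bond I also want its own midpoint marker. For the carbon-carbon bond, C7-C1 reaches half of its change at 48% of the stretch of the path in which the bonds change. For the carbon-oxygen bond, O6-C2 reaches half of its change at 58% of that stretch.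

On the number of stages: along the path the bonds change in one stage.

Finally the height of the barrier, noted at both levels next to each other. The path's own level yields a barrier in electronic energy above the complex of the two partners at B3LYP-D3(BJ)/def2-SVP in the gas phase that comes to 25.7 kcal/mol. The single-point refinement on the same geometry yields a barrier in electronic energy above the complex of the two partners at ωB97M-V/def2-TZVP//B3LYP-D3(BJ)/def2-SVP in the gas phase that comes to 30.8 kcal/mol.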